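Looking at `C[C@@]1(C[OH:2])CC=CC1=O.Cn1cc[n+:9]([C:5](C)=O)c1.CC(=O)[O-:3]>>C[C@@]1(C[O:2][C:5](C)=O)CC=CC1=O.CC(=O)[OH:3].Cn1cc[n:9]c1`, the forecaster thought that the acetyl methylimidazolium should be a very strong acylating agent, because its leaving group would be a neutral ring. In kind, the step is an acyl transfer from an acyl imidazolium ion to an alcohol, with a carboxylate taking the proton. The forecaster was shown the structures, the changing bonds, the method and the questions, and no number.

The drawn structures fix the atoms involved. In the substrate, O2 and H2 form the hydroxyl group at the tip of the hydroxymethyl arm, which stands on a five-membered ring. In the acetyl methylimidazolium, the acetyl carbon C5 is bonded to the ring nitrogen N9, and the ion carries a positive charge. The acetate brings O3 and a negative charge. O2-C5 forms and H2-O3 forms, while C5-N9 breaks and O2-H2 breaks. The three products are drawn neutral.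

The forecaster pictured the reactants in the gas phase as a tightly bound ion pair, with acetate held to the cation by Coulomb attraction. Reaching the transition state would cost some of that attraction, since O2 would have to approach C5 while acetate stayed on H2. The forecaster argued that the growing proton transfer should repay much of that cost. From this balance the forecaster inferred a figure for the barrier.

The proton was treated next. The forecaster argued that a free alkoxide should be far more basic than acetate in the gas phase, so that proton transfer alone would be unfavourable early on. It reasoned that O2 should become much more acidic as it bonded to the cationic carbon C5, and that the proton should then move towards acetate. The forecaster expected a short, strong hydrogen bridge at the saddle point, with H2 shared between O2 and O3 and the hydroxyl bond stretched. It reasoned that an exothermic acylation and a transition state fairly early in heavy-atom terms should put the proton close to the midpoint, slightly nearer O2. The forecaster judged a length for each of O2-H2 and H2-O3 from that position.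

Behind energies and structures stands the neural network potential OrbMol v2. The potential aims to copy ωB97M-V/def2-TZVPD. A small network taught on like steps at the potential's target DFT level adjusted the electronic energies and left the geometries unchanged. Numbers mean gas-phase electronic energy, measured from the path's first minimum; at the reactant end the molecules lie together as a single complex. Across the whole step, the calculation records a reaction energy of -33.0 kcal/mol between the minima at either end, with the products still together as one complex. For the height of the transition state, it gives a barrier that comes to 6.1 kcal/mol. The blind forecast of 12.0 kcal/mol for the barrier came out 5.9 kcal/mol too high. Just one starting arrangement and conformer of the partners was followed.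

Now the heavy atoms. Around the new ester link, the optimised structures have an O2-C5 length of 1.85 Å at the saddle and O2-C5 measuring 1.34 Å in the path's last minimum. On the side of the departing ring, they have a C5-N9 distance of 1.46 Å in the path's first minimum and C5-N9 measuring 1.53 Å in the transition state. Wiberg bond orders are those of GFN2-xTB. For these same two bonds, the saddle point shows O2-C5 with a bond order of 0.42 in the transition state and C5-N9 with a bond order of 0.80. Around the proton, it shows O2-H2 with a bond order of 0.46 and H2-O3 with a bond order of 0.38.

The hydroxyl bond comes next, with O2-H2 measuring 1.00 Å at the path's reactant end and O2-H2 measuring 1.17 Å at the transition state. The guess of 1.18 Å for O2-H2 ended up 0.01 Å too long. On the acetate side, the product has H2-O3 of length 1.01 Å at the product end, and the saddle point has H2-O3 at 1.26 Å at the saddle. The guess of 1.26 Å for H2-O3 came out right to the printed digit. Zero-point energy is not part of the electronic energies, and a hydrogen moves in this step. The drawing leaves out a hydrogen bond from the former H2 to N9, present at the end. The path ends with the imidazole off the carbon, and a shallow adduct in between cannot be ruled out at the reference level.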